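`CC(C)=[N+:1]([O-:8])[CH2:6]C`

The positively charged nitrogen N1 of the nitrone `C[CH2:6][N+:1]([O-:8])=C(C)C` carries three neighbours: the negatively charged oxygen O8, the methylene carbon C6 of an ethyl group, and, through a double bond, the central carbon of an isopropylidene unit, which holds two methyl groups. The reaction as drawn is `CC(C)=[N+:1]([O-:8])[CH2:6]C>>CC(C)=[N:1][O:8][CH2:6]C`. What changes in this step is this: a carbon-oxygen bond forms and a carbon-nitrogen bond breaks; the class of this step holds steps that start from one molecule, taken from a public data set and computed anew, that share one pattern of such changes with it. For the class it counts which bonds change and which of them share an atom, nothing else in the molecule; no member has more than 10 non-hydrogen atoms. The reacting atoms are N1, O8 and C6, and in the reactant they form a chain, with O8 bonded to N1 and N1 bonded to C6. O8 has a single bond, to N1, and no other neighbour. C6 bears a methyl group and two hydrogens beyond its bond to N1. Both bonds that change end at C6: C6-N1 breaks and C6-O8 forms in the same step, so the ethyl group passes from the nitrogen to the oxygen attached to it. The two structures are isomers. The product `C[CH2:6][O:8][N:1]=C(C)C` is an oxime ether, and its new bond is C6-O8: O8 now bears N1 and C6, C6 bears O8 in place of N1, and N1 and O8 are neutral as drawn. Both barriers are electronic energies in the gas phase, counted from the minimum at the reactant end of the path, on geometries from B3LYP-D3(BJ)/def2-SVP. +1.1 kcal/mol: by so much this step's barrier moves from B3LYP/def2-SVP, 67.8 kcal/mol, to B3LYP-D3(BJ)/def2-SVP, 68.9 kcal/mol. Among the 145 steps of its class computed alike the median move is +0.8 kcal/mol; between +0.2 kcal/mol and +1.2 kcal/mol lie eight of ten: this step lies inside that span. Take the barrier at B3LYP/def2-SVP of a next step computed alike and add the median of its class; the barrier at B3LYP-D3(BJ)/def2-SVP should lie within 0.6 kcal/mol of that: it held in eight of ten or more of these steps. For this step the sum of 67.8 kcal/mol and the median is 68.6 kcal/mol; the barrier at B3LYP-D3(BJ)/def2-SVP is 68.9 kcal/mol, 0.3 kcal/mol away, within the allowance; without the median the distance is 1.1 kcal/mol. The 145 steps counted include this step.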